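Which bonds change in `C=C/[CH:4]=[N+:5](/C)[O-:3].C[N:9]=[CH2:6]>>C=C[C@@H:4]1[N:5](C)[O:3][N:9](C)[CH2:6]1`, and what correction does its barrier take?

The step drawn here, read from left to right, is a 1,3-dipolar cycloaddition of a nitrone to an imine. This way round is one of two ways in which these two partners could add; calculation alone does not settle which way such partners take in an experiment.

C4-C6 and O3-N9 are the two bonds to make. No bond breaks outright: C4-N5 drops to a single bond, and C6-N9 drops to a single bond. The nitrone presents the chain C4, N5, O3: C4 carries one hydrogen and a vinyl group, N5 carries a methyl group and a formal positive charge, and O3 carries a formal negative charge. The imine offers C6, a methylene end, doubly bonded to N9, which carries a methyl group. The product holds a new five-membered ring in which O3 links N5 to N9 and C6 links N9 to C4; both formal charges are gone, and C4 is now a stereocentre bearing the vinyl group, one hydrogen, N5 and C6.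

In this class two molecules meet at the saddle point; level, geometries and harmonic frequencies: B3LYP-D3(BJ)/def2-SVP, gas phase; both barriers count from the separated molecules. The transition state computed for this step is the endo one; the exo one lies lower in energy. Zero-point energy is what a molecule's vibrations keep at absolute zero; a barrier takes in its change from starting point to saddle point. In electronic energy the barrier is 24.3 kcal/mol, with zero-point energy 25.7 kcal/mol: this step's correction comes to +1.4 kcal/mol. Among 65 steps of this class the correction runs from +1.6 kcal/mol to +2.2 kcal/mol in four cases of five, with +2.0 kcal/mol as its median; the step told here lies under that range. The rule to carry over: electronic barrier plus 2.0 kcal/mol gives the barrier with zero-point energy, within 0.4 kcal/mol for at least four in five counted steps. Here: 26.3 kcal/mol by the sum, 25.7 kcal/mol by the calculation: 0.6 kcal/mol apart, outside the margin.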